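In `CC(C)OC[C:9](C)=[O+:2][BH3-:7]>>CC(C)OC[C@@H:9](C)[O:2][BH2:7]`, the carbon C9 on the left carries a methyl group and a methylene group, and the methylene group leads through an ether oxygen to an isopropyl group. C9 is double-bonded to O2, which bears a formal positive charge. O2 is bonded to B7, which bears a formal negative charge and holds H7 and two further hydrogens. On the right, the former H7 is bonded to C9, which now carries four different groups: the methyl group, the methylene group, the former H7 and O2. The H7-C9 bond forms, the B7-H7 bond breaks, and C9-O2 drops to a single bond. O2 and B7 stay bonded, and the right side shows no formal charges. The step drawn here, read from left to right, is a hydride shift from boron to carbon in the Lewis adduct of a borane and a carbonyl compound.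

The saddle point and the minima on both sides were optimised at B3LYP-D3(BJ)/def2-SVP in the gas phase; every other level here is a single point on those structures. What does each of the five other levels do to the barrier? What value does the barrier take at each level, and what reaction energy goes with the step? Unless something else is named, barriers are counted from the reactant at its lowest located minimum and given in electronic energy, in the gas phase, at B3LYP-D3(BJ)/def2-SVP.

The sequence of levels opens with a single case: going from B3LYP-D3(BJ)/def2-SVP to M06-2X/def2-TZVP//B3LYP-D3(BJ)/def2-SVP, in electronic energy in the gas phase, lowers the barrier, counted from the reactant at its lowest located minimum, by 2.2 kcal/mol. Two levels then share a functional and differ in basis set. In the one case, going from B3LYP-D3(BJ)/def2-SVP to PBE0-D3(BJ)/def2-SVP//B3LYP-D3(BJ)/def2-SVP, in electronic energy in the gas phase, moves the barrier, counted from the reactant at its lowest located minimum, by 0.6 kcal/mol: the two values count as about the same; in the other, going from B3LYP-D3(BJ)/def2-SVP to PBE0-D3(BJ)/def2-TZVP//B3LYP-D3(BJ)/def2-SVP, in electronic energy in the gas phase, lowers the barrier, counted from the reactant at its lowest located minimum, by 1.8 kcal/mol. Two further levels share another functional and again differ in basis set. In the one case, going from B3LYP-D3(BJ)/def2-SVP to ωB97X-D/6-311+G(d,p)//B3LYP-D3(BJ)/def2-SVP, in electronic energy in the gas phase, lowers the barrier, counted from the reactant at its lowest located minimum, by 2.2 kcal/mol; in the other, going from B3LYP-D3(BJ)/def2-SVP to ωB97X-D/def2-TZVP//B3LYP-D3(BJ)/def2-SVP, in electronic energy in the gas phase, lowers the barrier, counted from the reactant at its lowest located minimum, by 1.8 kcal/mol.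

The values themselves come next, starting from the level of the geometry and taking the others in the same sequence. In the calculation, one set of structures, the saddle point and the minima on both sides as optimised at B3LYP-D3(BJ)/def2-SVP, gives a barrier in electronic energy above the reactant at its lowest located minimum in the gas phase of 17.3 kcal/mol at B3LYP-D3(BJ)/def2-SVP, 15.1 kcal/mol at M06-2X/def2-TZVP, 16.7 kcal/mol at PBE0-D3(BJ)/def2-SVP, 15.5 kcal/mol at PBE0-D3(BJ)/def2-TZVP, 15.1 kcal/mol at ωB97X-D/6-311+G(d,p) and 15.5 kcal/mol at ωB97X-D/def2-TZVP.

The same single points also cover the product, `[BH2:7][O:2][C@H:9](C)COC(C)C`, in which O2 is singly bonded to both B7 and C9. What is the energy of the step from end to end? At the level of the geometry, the step comes with a reaction energy of -31.9 kcal/mol between the reactant and the product, each at its lowest located minimum, in electronic energy at B3LYP-D3(BJ)/def2-SVP in the gas phase. Next in the sequence stands a reaction energy of -34.5 kcal/mol between the reactant and the product, each at its lowest located minimum, in electronic energy at M06-2X/def2-TZVP//B3LYP-D3(BJ)/def2-SVP in the gas phase, and beside it stands a reaction energy of -31.6 kcal/mol between the reactant and the product, each at its lowest located minimum, in electronic energy at PBE0-D3(BJ)/def2-SVP//B3LYP-D3(BJ)/def2-SVP in the gas phase. The sequence continues with a reaction energy of -31.1 kcal/mol between the reactant and the product, each at its lowest located minimum, in electronic energy at PBE0-D3(BJ)/def2-TZVP//B3LYP-D3(BJ)/def2-SVP in the gas phase and a reaction energy of -32.8 kcal/mol between the reactant and the product, each at its lowest located minimum, in electronic energy at ωB97X-D/6-311+G(d,p)//B3LYP-D3(BJ)/def2-SVP in the gas phase. It ends with a reaction energy of -32.1 kcal/mol between the reactant and the product, each at its lowest located minimum, in electronic energy at ωB97X-D/def2-TZVP//B3LYP-D3(BJ)/def2-SVP in the gas phase.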